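I start at the reactant end of the path, with every bond as drawn. The step in front of me is `COC(=O)c1ccc([C@@H:1]2[CH2:5][CH:2]=[N:7]2)cc1>>COC(=O)c1ccc(/[CH:1]=[N:7]\[CH:2]=[CH2:5])cc1`. The step drawn here, read from left to right, is a four-electron ring opening of a 1-azetine.

I read the left side. The reactant holds a four-membered ring. Walking round it, I meet C1, C5, C2 and N7, and then C1 again. C1 is a stereocentre. It carries one hydrogen and a benzene ring, and that benzene ring has a methyl ester group in the para position. C5 is a methylene group. C2 carries one hydrogen and is double-bonded to N7.

Now the right side. The ring is gone, and the atoms form an open chain. C1 is double-bonded to N7, N7 is singly bonded to C2, and C2 is double-bonded to C5. C5 is a terminal methylene group. The stereocentre at C1 is gone too. C1 keeps its one hydrogen, C2 its one, C5 its two. The ester group and the benzene ring appear unchanged on both sides. The two sides are isomers.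

I list what must change. C5-C1 breaks. C5-C2 rises to a double bond. N7-C1 rises to a double bond. C2-N7 drops to a single bond. All four are bonds of the ring I just walked round.

I want a measure for the energies and the bonds along the way. Energies are given in electronic energy at B3LYP-D3(BJ)/def2-SVP in the gas phase, unless something else is named, and a barrier is counted from the minimum at the reactant end of the path. Also, by bond order is meant the Wiberg bond order in the IAO basis, by charge the IAO charge.

My eye goes to C5-C1, the bond that breaks. At 23% of the stretch of the path in which the bonds change the electronic energy at B3LYP-D3(BJ)/def2-SVP in the gas phase is 26.9 kcal/mol above the minimum at the reactant end of the path, with C5-C1 at 1.98 Å (bond order 0.77).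

Where does the transition state lie? The transition state comes at 42% of the stretch of the path in which the bonds change. And how does that place read against the bond changes? Judged by how far the bond changes have come, the transition state is central.

How high is that saddle point? The calculation gives a 34.0 kcal/mol barrier in electronic energy above the minimum at the reactant end of the path at B3LYP-D3(BJ)/def2-SVP in the gas phase. Beside it stands a 38.8 kcal/mol barrier in electronic energy above the minimum at the reactant end of the path at ωB97M-V/def2-TZVP//B3LYP-D3(BJ)/def2-SVP in the gas phase.

How many stages does the path have? The path runs in one stage.

I turn back to the bond that breaks, C5-C1. At 75% of the stretch of the path in which the bonds change the electronic energy at B3LYP-D3(BJ)/def2-SVP in the gas phase is 18.6 kcal/mol above the minimum at the reactant end of the path, with C5-C1 at 2.45 Å (bond order 0.16). At 75% of that stretch the path is not yet at its end: the energy there lies 25.6 kcal/mol above the minimum at the product end of the path. For the whole step I get a reaction energy of -7.0 kcal/mol in electronic energy between the minima at the two ends of the path at B3LYP-D3(BJ)/def2-SVP in the gas phase.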